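`c1cc2c(cc1)c(O)[c:2]([C:8]([NH:1][c:4]1scn[n:5]1)=[O:3])c(n2CC)=[O:7]`

We begin at the amide link C8-N1, the bond that turns here, which joins the carbonyl carbon C8 on the quinolone ring to N1, the nitrogen that carries H1 and, through C4, the thiadiazole ring. Here is the molecule on our board: `c1cc2c(cc1)c(O)[c:2]([C:8]([NH:1][c:4]1scn[n:5]1)=[O:3])c(n2CC)=[O:7]`

The step is a turn about the carbon-nitrogen bond in an N-aryl amide. On the carbonyl side, C8 hangs from C2 of the quinolone ring, and C2 has the ring carbonyl O7 on one flank and a hydroxyl on the other. The side of O3 is held by H1 in the form it leaves and by C4 in the form it reaches. Both geometries and energies are those of OrbMol v2, a neural network potential.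

The forecaster read the start as the unusual arrangement, with H1 beside O3 and the thiadiazole ring pointing across the amide towards O7, a crowded contact of lone pairs and ring atoms that probably twisted the amide plane somewhat. The hydroxyl group was expected to keep its strong hydrogen bond to O3 throughout, locking the carbonyl side and leaving the nitrogen substituents to do the moving. The end looked like the favoured arrangement, with C4 beside O3, H1 swung round to a hydrogen bond with O7 that closed a ring, and the ring sulfur or nitrogen lying flat against O3 in what was likely an attractive contact. Gaining that hydrogen bond and the normal amide geometry while losing the clash pointed to a much lower end. The climb from the strained start was judged small, as the amide resonance seemed already weakened: the nitrogen lone pair also fed the electron-poor thiadiazole, and the carbonyl was shared with the conjugated hydroxy-quinolone system. At the saddle the nitrogen lone pair was pictured leaving the carbonyl, which lengthened C8-N1, limited slightly by continuing conjugation with the ring on the nitrogen side.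

Now the calculation, and we follow the turn before we count any energy. The torsion angle O3-C8-N1-H1 moves from about 5° through 103° at the saddle point to about 175°. In the form it leaves the torsion angle O3-C8-N1-C4 is about -155°, at the transition state -125°, in the form it reaches about -5°. At the transition state H1 and C4 straddle the carbonyl plane and lean away from O3. C8-N1 goes from 1.37 Å through 1.44 Å at the transition state to 1.36 Å. The guess of 1.44 Å for the axis at the transition state met the computed value. The angle sum at N1 moves from 356° through about 340° at the transition state to 360°. C8-C2 moves from 1.47 Å in the form it leaves to 1.46 Å at the saddle and to 1.48 Å in the form it reaches. The contact H1···O7 runs from 3.8 Å in the form it leaves to 2.5 Å in the transition structure and to 1.7 Å in the form it reaches. The group joined through N1-C4 turns as well. The tilt about N1-C4, counted from flat, is about 35° in the form it leaves, about 20° at the saddle and about 50° in the form it reaches. The guess that the thiadiazole ring would lie flat against O3 at the end did not hold in this calculation. The potential imitates ωB97M-V in def2-TZVPD. That leaves us the energies.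

The zero is the first minimum, in gas-phase electronic energy. The profile gives a climb of 8.7 kcal/mol to the saddle point. The barrier rests on a single starting conformer. On the barrier the forecaster offered 9.0 kcal/mol, which is 0.3 kcal/mol too high. The second minimum sits 6.5 kcal/mol below the first. The guess of -11.0 kcal/mol for the end minus the start came out 4.5 kcal/mol too low. We read off 15.2 kcal/mol for the reverse step. Only one of the two paths over the top was calculated.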